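Two bonds have to be made in `[CH:8]#[N+:6][NH-:2].COc1cccc([C:4]#[C:5]C)c1>>COc1cccc(-[c:4]2[nH:2][n:6][cH:8][c:5]2C)c1`: C8-C5 and N2-C4. No pair of bonded atoms comes apart in the drawing. Now read the left side with me. In the first reactant, C8 holds a hydrogen and a triple bond to N6, N6 bears the formal positive charge, and N2 bears the formal negative charge and a hydrogen. In the other reactant, C4 and C5 share a triple bond; C4 carries the benzene ring with its methoxy group, and C5 carries the methyl group. On the right, N2, N6, C8, C5 and C4 make a five-membered ring, with the benzene ring on C4 and the methyl group on C5.

As drawn, from left to right, this step is a 1,3-dipolar cycloaddition of a nitrile imine to an alkyne.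

Where was the geometry found? The saddle point and the minima on both sides were optimised at B3LYP-D3(BJ)/def2-SVP, and every other level you meet today is a single point on those geometries. At the saddle point, the reacting atoms form a ring of five atoms. So what is open? How high is the barrier, what is the reaction energy, and how far does each number differ from level to level?

Unless the sentence names something else, read every energy as electronic energy at B3LYP-D3(BJ)/def2-SVP in the gas phase and every barrier as measured from the separated molecules. Start where the structures were found: the calculation gives a barrier of 8.0 kcal/mol in electronic energy above the separated molecules at B3LYP-D3(BJ)/def2-SVP in the gas phase. And the whole step? Here you have a reaction energy that comes to -106.6 kcal/mol in electronic energy between the separate, relaxed molecules of the two sides at B3LYP-D3(BJ)/def2-SVP in the gas phase.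

Now the basis sets, one after another. The first single point brings a barrier of 6.8 kcal/mol in electronic energy above the separated molecules at B3LYP-D3(BJ)/6-31G(d)//B3LYP-D3(BJ)/def2-SVP in the gas phase. Beside it stands a reaction energy that comes to -107.2 kcal/mol in electronic energy between the separate, relaxed molecules of the two sides at B3LYP-D3(BJ)/6-31G(d)//B3LYP-D3(BJ)/def2-SVP in the gas phase. What is the shift? From B3LYP-D3(BJ)/def2-SVP to B3LYP-D3(BJ)/6-31G(d)//B3LYP-D3(BJ)/def2-SVP the barrier, counted from the separated molecules, falls by 1.2 kcal/mol; both barriers are in electronic energy in the gas phase.

The next single point offers a barrier of 10.3 kcal/mol in electronic energy above the separated molecules at B3LYP-D3(BJ)/def2-TZVP//B3LYP-D3(BJ)/def2-SVP in the gas phase. With it you get a reaction energy that comes to -98.5 kcal/mol in electronic energy between the separate, relaxed molecules of the two sides at B3LYP-D3(BJ)/def2-TZVP//B3LYP-D3(BJ)/def2-SVP in the gas phase. And the shift this time? From B3LYP-D3(BJ)/def2-SVP to B3LYP-D3(BJ)/def2-TZVP//B3LYP-D3(BJ)/def2-SVP the barrier, counted from the separated molecules, rises by 2.3 kcal/mol; both barriers are in electronic energy in the gas phase.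

Now three further levels, one after another. The first of the three yields a barrier of 9.5 kcal/mol in electronic energy above the separated molecules at PBE0-D3(BJ)/def2-TZVP//B3LYP-D3(BJ)/def2-SVP in the gas phase. Next to it you write a reaction energy that comes to -110.6 kcal/mol in electronic energy between the separate, relaxed molecules of the two sides at PBE0-D3(BJ)/def2-TZVP//B3LYP-D3(BJ)/def2-SVP in the gas phase. From B3LYP-D3(BJ)/def2-SVP to PBE0-D3(BJ)/def2-TZVP//B3LYP-D3(BJ)/def2-SVP the barrier, counted from the separated molecules, rises by 1.5 kcal/mol; both barriers are in electronic energy in the gas phase.

The second of the three has a barrier of 12.8 kcal/mol in electronic energy above the separated molecules at M06-2X/def2-TZVP//B3LYP-D3(BJ)/def2-SVP in the gas phase. Its companion is a reaction energy that comes to -104.4 kcal/mol in electronic energy between the separate, relaxed molecules of the two sides at M06-2X/def2-TZVP//B3LYP-D3(BJ)/def2-SVP in the gas phase. From B3LYP-D3(BJ)/def2-SVP to M06-2X/def2-TZVP//B3LYP-D3(BJ)/def2-SVP the barrier, counted from the separated molecules, rises by 4.8 kcal/mol; both barriers are in electronic energy in the gas phase.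

What about the third? You find a barrier of 13.4 kcal/mol in electronic energy above the separated molecules at ωB97X-D/def2-TZVP//B3LYP-D3(BJ)/def2-SVP in the gas phase. Alongside stands a reaction energy that comes to -107.5 kcal/mol in electronic energy between the separate, relaxed molecules of the two sides at ωB97X-D/def2-TZVP//B3LYP-D3(BJ)/def2-SVP in the gas phase. From B3LYP-D3(BJ)/def2-SVP to ωB97X-D/def2-TZVP//B3LYP-D3(BJ)/def2-SVP the barrier, counted from the separated molecules, rises by 5.4 kcal/mol; both barriers are in electronic energy in the gas phase.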